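The bonds to be made in `C/[N:5]=[N+:8](\C)[N-:9]C(=O)C(F)(F)F.C/[CH:6]=[CH:4]/CC#N>>C[N:5]1[N:8](C)[N:9](C(=O)C(F)(F)F)[C@H:4](CC#N)[C@H:6]1C` are N5-C6 and N9-C4, and the step breaks no bond outright: N5-N8 drops to a single bond and C6-C4 drops to a single bond. The first reactant is an open chain of three nitrogen atoms, N5, N8 and N9. N5 carries a methyl group and is joined to N8 by a double bond. The middle atom N8 carries the second methyl group and a formal positive charge. N9 carries a formal negative charge and the trifluoroacetyl group, whose carbonyl carbon is bonded directly to it. The second reactant holds one carbon-carbon double bond between C6 and C4, drawn trans. C6 bears a methyl group and one hydrogen. C4 bears one hydrogen and a methylene group attached to the cyano group. N5 and N9 are the ends of the nitrogen chain, and C6 and C4 are the ends of the double bond, so joining end to end closes a ring. The pairing as drawn puts N5 on C6, the carbon with the methyl group, and N9 on C4, the carbon with the cyanomethyl group. Curved arrows account for three electron pairs. N9-C4 forms from a lone pair on N9. N5-C6 forms from one electron pair of the carbon-carbon double bond. C6-C4 drops to a single bond. N5-N8 drops to a single bond, and its released electron pair stays on N8, where the formal positive charge disappears. The product carries no formal charges. Its ring has five members, three nitrogens in an unbroken row and two carbons. N5 and N8 keep their methyl groups, N9 keeps the trifluoroacetyl group, and C4 and C6 are stereocentres in the product. In the calculation this step passes through a saddle point of endo shape. What remains is the height of that pass.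

Each number in a solvent rests on single points at the gas-phase geometries, in electronic energy at B3LYP-D3(BJ)/def2-SVP, and is set against the gas phase; the barrier is counted from the complex of the two partners; up to 0.5 kcal/mol counts as about the same. For this step the calculation gives a barrier of 14.4 kcal/mol in the gas phase. The conductor-like model raises the barrier by 4.4 kcal/mol in acetonitrile and raises it by 2.2 kcal/mol in toluene. SMD raises the barrier by 4.3 kcal/mol in acetonitrile and raises it by 1.5 kcal/mol in toluene. Between the conductor-like model and SMD the barrier differs most for toluene: by 0.7 kcal/mol, SMD's being the lower. Charges are IAO charges. The labelled atoms are N5, N8 and N9 of the nitrogen chain and C4 and C6 of the carbon-carbon double bond; at them N5-C6 forms, N9-C4 forms, N5-N8 drops to a single bond and C6-C4 drops to a single bond. Signs aside, the labelled atoms bear 0.32 e less charge at the transition state than at the reactant end of the path. Of every 100 steps computed alike whose labelled atoms bear over 0.10 e less charge, signs aside, at the transition state, acetonitrile in the conductor-like model lowers the barrier in 31, leaves it about the same in 35 and raises it in 34: this step is one of the 34 with the higher barrier; in SMD acetonitrile raises this step's barrier.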